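The reaction as drawn is `CC(=O)O/[C:2](=[CH:4]\CCC[CH:5]=[CH2:1])[CH:6]=[CH2:8]>>CC(=O)O[C:2]1=[CH:6][CH2:8][CH2:1][C@H:5]2CCC[C@@H:4]21`. An acetoxy group sits on C2, bonded through its ester oxygen, and C2 carries no hydrogen. C2 is double-bonded to C4 and single-bonded to C6, and C6 is double-bonded to C8, so the four atoms C4, C2, C6 and C8 make up a diene with the acetoxy group on one of its two inner carbons. The other inner carbon, C6, bears one hydrogen. C8 is a methylene end and bears no other substituent. C4, the opposite end of the diene, bears one hydrogen and a chain of three methylene groups. That chain runs to C5, which bears one hydrogen and is double-bonded to C1, a second methylene end. C5 and C1 thus form the dienophile, and the chain on C5 is its one substituent. Diene and dienophile belong to one molecule, linked through that chain.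

The step drawn here, read from left to right, is an intramolecular Diels-Alder reaction.

Two bonds form in this step. C4-C5 forms between the carbon that carries the chain and the carbon at which the chain ends. C8-C1 forms between the two methylene ends. No bond breaks as drawn. C2-C6 rises to a double bond. C4-C2 drops to a single bond, C6-C8 drops to a single bond, and C5-C1 drops to a single bond.

The product is bicyclic, a six-membered ring fused to a five-membered ring. The six-membered ring runs through C2, C6, C8, C1, C5 and C4. The other ring consists of C4, C5 and the three methylene groups of the former chain, and the two rings share C4-C5 as the new bond. The acetoxy group stays on C2, which now carries the one double bond of the ring, shared with C6. C8 and C1 are adjacent methylene groups in the product. C4 and C5 each keep one hydrogen and are drawn as stereocentres. The transition state of this step has the trans shape.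

Energies are electronic, at B3LYP-D3(BJ)/def2-SVP in the gas phase, counted from the minimum at the reactant end of the path; how far a bond has come means the share made of its change in Wiberg bond order between the path's two ends. The barrier comes to 20.6 kcal/mol, the reaction energy to -34.5 kcal/mol. The saddle point in numbers: C4-C5 2.23 Å (bond order 0.34) and C8-C1 2.24 Å (bond order 0.39). The 166 steps of its class, computed alike, have a median of 35% for how far the two forming bonds have come at the saddle point, and eight of ten lie between 33% and 38%; here it is 36% on the mean: this step lies inside that span. Cut in two at their median reaction energy, -36.3 kcal/mol, these steps part so: the more downhill half has its saddle points at a median of 34%, the other half at 37%: in this class the bonds have come less far at the saddle points of the more downhill steps; this step is of the less downhill half. From class to class: of the 87 classes computed alike, the third whose median reaction energies are the most downhill (-107.9 kcal/mol to -31.5 kcal/mol) has its classes' saddle points at a median of 27%, the middle third 39%, the third at the uphill end (-9.5 kcal/mol to +39.7 kcal/mol) 51%; this step's class, at -36.3 kcal/mol, is of the first third; for related steps textbooks know this direction, the more downhill the earlier the saddle point, as the Hammond postulate. On a next step of this step's class allow for 3 points to either side of the class's median: eight of ten or more of its steps lie within that; less far the more downhill that next step is.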